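A: Take the methyl member, `CC[C:1](=[O:7])/[C:3](C)=[C:8](/C)[O:9][C:2](C)=O`, and the trifluoromethyl member, `CC[C:1](=[O:7])/[C:3](=[C:8](/C)[O:9][C:2](C)=O)C(F)(F)F`. In both, O9 carries the acetyl group, C8 carries a methyl group, C1 carries an ethyl group and the ketone oxygen O7, and the group that varies stands on C3, between C1 and C8.

B: What has to happen to those atoms?

A: The acetyl carbon C2 moves from O9 to O7. O7-C2 forms and O9-C2 breaks. C8-O9 rises to a double bond and O7-C1 drops to a single bond, while C1-C3 rises to a double bond and C3-C8 drops to a single bond.

B: So the varied group stands on an atom that forms no new bond and breaks none?

A: Yes. C3 keeps its three neighbours, and its double bond moves from C8 to C1.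

B: What would one expect from the structures alone?

A: The forecaster pictured the acetyl carbon as a cation-like group bridging a negatively charged backbone, with a share of that charge on C3. It reasoned that the trifluoromethyl group would stabilize that charge by induction, while a donating methyl group would slightly destabilize it. The forecaster also thought that the trifluoromethyl group would make O9 a better leaving group. The forecaster concluded that the trifluoromethyl member would have the lower barrier, and it guessed a size for the gap.

B: Which way do the two barriers lie?

A: Energies are given in electronic energy at ωB97M-V/def2-TZVP//B3LYP-D3(BJ)/def2-SVP in the gas phase, unless something else is named, and a barrier is counted from the reactant at its lowest located minimum. The blind forecast that the trifluoromethyl member would have the lower barrier holds: the barrier in electronic energy above the reactant at its lowest located minimum at ωB97M-V/def2-TZVP//B3LYP-D3(BJ)/def2-SVP in the gas phase for the methyl member, 14.4 kcal/mol, is higher than that for the trifluoromethyl member, 11.7 kcal/mol.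

B: And the gap between them?

A: The barrier in electronic energy above the reactant at its lowest located minimum at ωB97M-V/def2-TZVP//B3LYP-D3(BJ)/def2-SVP in the gas phase of the methyl member lies 2.7 kcal/mol above that of the trifluoromethyl member. The blind forecast of 2.0 kcal/mol for the gap by which the trifluoromethyl member would lie below the other, both barriers taken in electronic energy above the reactant at its lowest located minimum at ωB97M-V/def2-TZVP//B3LYP-D3(BJ)/def2-SVP in the gas phase, came out 0.7 kcal/mol too small, which counts as a hit.

B: Now the transition states. How long is the forming bond, O7-C2?

A: The optimised structures have O7-C2 at 1.70 Å at the transition state of the methyl member and O7-C2 at 1.73 Å at the transition state of the trifluoromethyl member.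

B: And the breaking bond, O9-C2?

A: The saddle points show O9-C2 at 1.72 Å at the transition state of the methyl member and O9-C2 at 1.75 Å at the transition state of the trifluoromethyl member.

B: What else can be set side by side?

A: Here by bond order is meant the Wiberg bond order in the IAO basis, at B3LYP-D3(BJ)/def2-SVP. The two members are about the same in the share of its change in bond order that O7-C2 has made and the share of its change in bond order that O9-C2 has made, all at the transition state. On the position along the path, the transition state is central in both members.

B: Where does the step end?

A: The reaction energy in electronic energy between the separate, relaxed molecules of the two sides at ωB97M-V/def2-TZVP//B3LYP-D3(BJ)/def2-SVP in the gas phase for the trifluoromethyl member, 0.1 kcal/mol, and that for the methyl member, 0.6 kcal/mol, are about the same.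

B: And the barriers at the level of the geometries?

A: The barrier in electronic energy above the reactant at its lowest located minimum at B3LYP-D3(BJ)/def2-SVP in the gas phase for the trifluoromethyl member, 10.1 kcal/mol, is lower than that for the methyl member, 12.7 kcal/mol.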